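In `C/[CH:7]=[N:6]/N.N/[CH:5]=[N:2]/O>>C[C@@H:7]1[N:2](O)[C@H:5](N)[N:6]1N`, the bonds to be made are C7-N2 and N6-C5, and the double bonds C7-N6 and C5-N2 each drop to a single bond. A class means here the same pattern of bonds that form, break or change their order, between the same elements; its members are steps of two public data sets, computed anew.

The molecule on the left, `C/[CH:7]=[N:6]/N`, is the hydrazone of acetaldehyde. Its double bond joins C7 and N6. C7 carries a methyl group and one hydrogen, and N6 carries an amino group. The molecule on the right, `N/[CH:5]=[N:2]/O`, is the oxime of formamide. Its double bond joins C5 and N2. C5 carries an amino group and one hydrogen, and N2 carries a hydroxyl group. As drawn, the methyl and amino groups of the hydrazone stand on opposite sides of C7-N6, and the amino and hydroxyl groups of the oxime stand on opposite sides of C5-N2.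

The two double bonds meet head to tail: the carbon C7 of one molecule bonds to the nitrogen N2 of the other, and the carbon C5 bonds to the nitrogen N6. No atom leaves and no hydrogen shifts, so every atom of both molecules ends up in one product. At the saddle point, the reacting atoms C7, N2, C5 and N6 form a ring of four atoms. What is new in the product, `C[C@H:7]1[N:6](N)[C@@H:5](N)[N:2]1O`, is a four-membered ring of two carbons and two nitrogens, with a hydroxyl group on N2, an amino group on N6, and stereocentres at C7 and C5.

Barriers from the separated molecules, in electronic energy, in the gas phase, on geometries optimised at B3LYP-D3(BJ)/def2-SVP. 56.8 kcal/mol at M06-2X/def2-TZVP, 55.8 kcal/mol at ωB97M-V/def2-TZVP: this step's barrier moves by -1.0 kcal/mol between the two. Eight of ten of the 31 steps of its class computed alike show a move between -1.6 kcal/mol and -0.9 kcal/mol, with a median of -1.2 kcal/mol: this step lies inside that span. Add the class's median to a barrier at M06-2X/def2-TZVP: in eight of ten or more of these steps the sum lay within 0.4 kcal/mol of the barrier at ωB97M-V/def2-TZVP; on a next step of the class allow for as much. On this step itself 56.8 kcal/mol with the median added gives 55.6 kcal/mol, 0.2 kcal/mol from the 55.8 kcal/mol at ωB97M-V/def2-TZVP: within that allowance; taken as it is, the barrier at M06-2X/def2-TZVP misses that at ωB97M-V/def2-TZVP by 1.0 kcal/mol; this step is one of the 31 steps counted.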